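`C[C-:6]=[N+:2]=[C:7](C)[CH2:8][CH3:9]`

A: Two bonds carry the change. C9-C6 forms and C9-C8 breaks. In the reactant `C[C-:6]=[N+:2]=[C:7](C)[CH2:8][CH3:9]` the methyl carbon C9 hangs on the methylene carbon C8, which sits on C7. C7 is doubly bonded to N2, and N2 is doubly bonded to C6.

B: And the formal charges?

A: As drawn, C6 bears the negative charge and N2 the positive one. In the product `C[C:6](=[N:2][C:7](C)=[CH2:8])[CH3:9]` both are gone. C6 holds two methyl groups there, one of them C9.

B: So a methyl group leaves one end of a chain of four atoms and arrives at the other. What happens to the atoms in between?

A: C7-C8 rises to a double bond, which leaves C8 as a terminal methylene end. C7-N2 drops to a single bond. N2 stays doubly bonded to C6 on both sides of the arrow.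

B: Then I have four questions. How long are the two bonds to C9 at points along the way? Where does the transition state lie? How high is it? Does the path have an intermediate in it?

A: Two conventions are needed for that. For all that concerns how far a bond has come, by bond order is meant the Wiberg bond order in the IAO basis. For the heights, energies are given in electronic energy at B3LYP-D3(BJ)/def2-SVP in the gas phase, unless something else is named, and a barrier is counted from the minimum at the reactant end of the path.

B: Take the last question now. Does the methyl group ever rest between C8 and C6?

A: In the calculation the path runs in one stage.

B: Good. Now walk along it from the reactant end. I want to see C9 between its two partners, the old one and the new one.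

A: Look at both distances to C9 on the reactant side of the summit: at 25% of the stretch of the path in which the bonds change the electronic energy at B3LYP-D3(BJ)/def2-SVP in the gas phase is 53.5 kcal/mol above the minimum at the reactant end of the path, with C9-C6 at 2.35 Å (bond order 0.20), C9-C8 at 1.90 Å (0.81).

B: Both bond orders are there, and the reader can weigh them. What is the next thing to look for?

A: The summit itself. On its position, the transition state lies at 40% of the stretch of the path in which the bonds change.

B: And what does that say about the bonds there?

A: The analysis of the bond changes has its own verdict: judged by how far the bond changes have come, the transition state is central.

B: Each of the two bonds to C9 has a midpoint of its change. Where do these lie?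

A: For the old bond, C9-C8 reaches half of its change at 42% of the stretch of the path in which the bonds change. For the new one, C9-C6 reaches half of its change at 47% of that stretch.

B: I will leave those two values as they stand. How high is the summit?

A: The path itself has a barrier in electronic energy above the minimum at the reactant end of the path at B3LYP-D3(BJ)/def2-SVP in the gas phase that comes to 59.8 kcal/mol.

B: Is there a second level on the same geometry?

A: Yes, a single-point energy yields a barrier in electronic energy above the minimum at the reactant end of the path at ωB97M-V/def2-TZVP//B3LYP-D3(BJ)/def2-SVP in the gas phase that comes to 59.9 kcal/mol.

B: Then the far side. What do the two distances to C9 look like on the way to the product, and what is the energy there?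

A: On the product side of the summit, at 76% of the stretch of the path in which the bonds change the electronic energy at B3LYP-D3(BJ)/def2-SVP in the gas phase is 34.7 kcal/mol above the minimum at the reactant end of the path, with C9-C6 at 1.99 Å (bond order 0.82), C9-C8 at 2.41 Å (0.08).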